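Which groups sit on the reacting atoms can be read off the reaction as drawn: `COC(=O)[C@@:5]12[C@H](Br)[C@@H](C)[C@@H:6]([CH:9]=[CH:3]1)[O:7][C:8]2=O>>COC(=O)[C:5]1=[CH:3][CH:9]=[CH:6][C@H](C)[C@H]1Br.O=[C:8]=[O:7]`.

The step drawn here, read from left to right, is a retro-Diels-Alder loss of carbon dioxide from the bicyclic adduct of a 2-pyrone and an alkene.

What does the starting molecule hold at its two bridgeheads? C5 is a quaternary carbon: it bears the methyl ester group and is bonded to C3, to C8 and to the carbon that carries bromine. C6 bears one hydrogen and is bonded to C9, to O7 and to the carbon that carries the methyl group. Those two substituted carbons are bonded to each other and form one of the three bridges.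

Which atoms make up the other two bridges? C3 and C9 are alkene carbons, each with one hydrogen, joined by a double bond. C8 and O7 form the lactone bridge: C8 carries a carbonyl oxygen, and O7 is the ring oxygen of that link.

Which bonds change? Two bonds break: C5-C8 and C6-O7. O7-C8 rises to a double bond. C5-C3 rises to a double bond, C9-C6 rises to a double bond, and C3-C9 drops to a single bond.

What is new in the products? The ring that remains is a six-membered carbon ring, a cyclohexadiene, `COC(=O)[C:5]1=[CH:3][CH:9]=[CH:6][C@H](C)[C@H]1Br`. C5 is now an alkene carbon carrying the ester group, and C6 an alkene carbon carrying hydrogen. C8 and O7 leave as carbon dioxide, `O=C=O`.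

B3LYP-D3(BJ)/def2-SVP for energies, geometries and harmonic frequencies alike, an ideal gas at 298.15 K and 1 atm; in this class one molecule passes through the saddle point, and barriers count from the reactant at its lowest located minimum. To the electronic barrier are added the changes in zero-point energy and thermal enthalpy and the entropy term, which is minus the temperature times the change in entropy. This step has an electronic barrier of 29.5 kcal/mol; in free energy it stands at 27.0 kcal/mol: a correction of -2.5 kcal/mol. -0.4 kcal/mol is the entropy term by itself: translation and nearly all rotation of the single molecule carry through to the saddle point unchanged. Over 244 counted steps of the class: a median correction of -3.0 kcal/mol, -3.5 kcal/mol to -2.6 kcal/mol for four in five; this step's correction lies over that range. For a further step of the class: its electronic barrier less 3.0 kcal/mol, margin 0.5 kcal/mol: enough in at least four of five counted steps. Here: 29.5 kcal/mol less 3.0 kcal/mol leaves 26.5 kcal/mol, against 27.0 kcal/mol computed: 0.5 kcal/mol apart, inside the margin; the margin is the longer of that range's two sides from the median, so a step beyond the end nearer the median can still lie inside it.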